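`CC(C)=[CH:6][NH:3]C.O=[C:5]=[O:9]`

Student: When carbon dioxide slips in between the nitrogen and the vinylic carbon of this enamine, what happens to the bonds along the way, and how high is the climb?

Tutor: Start with the bookkeeping of bonds. C5-N3 forms and C6-O9 forms, while N3-C6 breaks. You can read that straight off the labelled reaction, `CC(C)=[CH:6][NH:3]C.O=[C:5]=[O:9]>>CC(C)=[CH:6][O:9][C:5](=O)[NH:3]C`. In the amine `CC(C)=[CH:6][NH:3]C`, N3 carries a methyl group and a hydrogen, and it is bonded to C6, the carbon at one end of the double bond whose other end holds two methyl groups. In `O=[C:5]=[O:9]`, C5 is the carbon in the middle and O9 is one of its two oxygens. In the product `CC(C)=[CH:6][O:9][C:5](=O)[NH:3]C`, the unit made of C5 and O9 stands between N3 and C6: the nitrogen is now bonded to the carbonyl carbon, and the vinylic carbon is now bonded to oxygen.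

The four labelled atoms N3, C5, O9 and C6 are each joined to the next, either by a bond that is there at the start or by one that is there at the end, so the reacting atoms form a ring of four atoms at the transition state.

That leaves several things open, and the drawing settles none of them. Do the two new bonds change one after the other? Where on the path does the energy reach its top? How high is that top?

Two conventions are needed for what comes next. On how bonds are counted, bond orders are Wiberg bond orders in the IAO basis. On energies, unless something else is named, an energy here is an electronic energy at B3LYP-D3(BJ)/def2-SVP in the gas phase, and a barrier is counted from the complex of the two partners.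

Now walk along the path from the reactant side. Stop near the middle of the stretch and look at the three bonds of the ring, each with its length and its bond order. In the calculation, 51% into the stretch of the path in which the bonds change, the electronic energy at B3LYP-D3(BJ)/def2-SVP in the gas phase stands at 61.2 kcal/mol above the complex of the two partners; C5-N3 is 1.55 Å long (bond order 0.74), C6-O9 is 1.95 Å long (0.25), N3-C6 is 1.71 Å long (0.76).

With that point in view, take up the question of sequence for the two new bonds. Here along the path C5-N3 changes before C6-O9.

Next, ask where the top of the path lies. The computed profile shows that the transition state comes at 61% of the stretch of the path in which the bonds change.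

How high is it there? The path's own level gives a 68.4 kcal/mol barrier in electronic energy above the complex of the two partners at B3LYP-D3(BJ)/def2-SVP in the gas phase. A second energy evaluation on the same geometry yields a 69.0 kcal/mol barrier in electronic energy above the complex of the two partners at ωB97M-V/def2-TZVP//B3LYP-D3(BJ)/def2-SVP in the gas phase.

Finally, go on to the product end of the stretch. Look at the same three bonds once again, and read the distance between N3 and C6 beside the lengths of the two bonds that now hold the carbamate unit in place. At that end, 99% into the stretch of the path in which the bonds change, the electronic energy at B3LYP-D3(BJ)/def2-SVP in the gas phase stands at 29.4 kcal/mol above the complex of the two partners; C5-N3 is 1.39 Å long (bond order 1.05), C6-O9 is 1.40 Å long (0.96), N3-C6 is 2.44 Å long (0.02).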